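Question: for the ring closure `C/[N:6]=[CH:2]\[C:5](N)=[C:1](C)C>>C[N:6]1[C:1](C)(C)[C:5](N)=[CH:2]1`, how high is the barrier, and how does the number depend on the level at which the energy is evaluated?

Answer. Begin with the structures as drawn. The reactant `C/[N:6]=[CH:2]\[C:5](N)=[C:1](C)C` is an open chain of four reacting atoms, N6, C2, C5 and C1. N6 carries a methyl group and is doubly bonded to C2, which carries a hydrogen. C2 is singly bonded to C5, which carries an amino group. C5 is doubly bonded to C1, and C1 carries two methyl groups. The chain ends are thus N6 with one methyl group and C1 with two.

The product `C[N:6]1[C:1](C)(C)[C:5](N)=[CH:2]1` is a ring of four members. One bond forms: C1-N6 closes the ring. Within the chain the double bonds change places. C5-C1 drops to a single bond, C5-C2 rises to a double bond, and C2-N6 drops to a single bond. C1 ends as a ring carbon with four single bonds, still holding both methyl groups, and the amino group stays on C5, now at the ring's double bond. At the saddle point the reacting atoms form a ring of four atoms.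

The saddle point and the minima on both sides of it were optimised at B3LYP-D3(BJ)/def2-SVP in the gas phase; the other levels are single points on those structures. Two questions are open. How high is the climb from the open chain to the saddle point at the geometry's own level? What do the other two levels give for the same climb?

A convention comes before any energy: unless something else is named, an energy here is an electronic energy at B3LYP-D3(BJ)/def2-SVP in the gas phase, and a barrier is counted from the minimum at the reactant end of the path.

For the barrier, keeping the structures of the saddle point and of the minima on both sides as B3LYP-D3(BJ)/def2-SVP gave them, the barrier in electronic energy above the minimum at the reactant end of the path in the gas phase is 56.1 kcal/mol at B3LYP-D3(BJ)/def2-SVP, 56.8 kcal/mol at B3LYP/def2-SVP and 60.6 kcal/mol at M06-2X/def2-TZVP.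

The reaction energies belong in a paragraph of their own. The geometry's own level yields a reaction energy of 15.1 kcal/mol in electronic energy between the minima at the two ends of the path at B3LYP-D3(BJ)/def2-SVP in the gas phase. Next comes a reaction energy of 14.9 kcal/mol in electronic energy between the minima at the two ends of the path at B3LYP/def2-SVP//B3LYP-D3(BJ)/def2-SVP in the gas phase. The third value is a reaction energy of 14.7 kcal/mol in electronic energy between the minima at the two ends of the path at M06-2X/def2-TZVP//B3LYP-D3(BJ)/def2-SVP in the gas phase.

Now the shifts of the barrier against the geometry's own level, in the same order of levels. For the first of the single points, in electronic energy in the gas phase, the change from B3LYP-D3(BJ)/def2-SVP to B3LYP/def2-SVP//B3LYP-D3(BJ)/def2-SVP moves the barrier, counted from the minimum at the reactant end of the path, by 0.7 kcal/mol, which counts as about the same. For the second, in electronic energy in the gas phase, the change from B3LYP-D3(BJ)/def2-SVP to M06-2X/def2-TZVP//B3LYP-D3(BJ)/def2-SVP raises the barrier, counted from the minimum at the reactant end of the path, by 4.5 kcal/mol.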